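`[CH2:6]1[C@H](O[C@@H:4]([N:8]1[C:7](=[O:1])[O:2]C)[c:3]1[cH:5]cc(c(Cl)c1)Cl)COc1ccc(Cl)cc1`

Three rings make up this molecule, and no two of them share an atom. At its centre lies a five-membered ring of N8, C4, a ring oxygen, a ring methine carbon and C6. C4 stands between N8 and that ring oxygen, and through C4-C3 it carries a phenyl ring with two chlorines on neighbouring carbons. The methine carbon beside C6 carries a methylene, then an oxygen, then the third ring, a phenyl with one chlorine opposite that oxygen. The whole is drawn here: `[CH2:6]1[C@H](O[C@@H:4]([N:8]1[C:7](=[O:1])[O:2]C)[c:3]1[cH:5]cc(c(Cl)c1)Cl)COc1ccc(Cl)cc1`. A neural network potential named OrbMol v2 supplied the energies and structures. On N8 sits a methoxycarbonyl group, in which C7 holds O1 as its carbonyl oxygen and O2 as the oxygen bearing the methyl. No bond forms or breaks: this is a turn about the carbon-nitrogen bond of a carbamate. The turning group has two ring neighbours on N8: C6, a methylene, and C4, a methine with its aryl ring and its oxygen. Both stereocentres stay as drawn throughout.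

The drawing leaves several matters open. Where does O1 stand against C4 and C6 at each stage? What happens at N8 and along the turning bond on the way up? Does the aryl ring on C4 stay still? What does the passage cost, and how do the two ends compare?

In the starting form C6 stands on the side of O1, and in the final form C4 does. The torsion angle O1-C7-N8-C6 passes from about 10° in the starting form to 65° at the top of the barrier and to about -170° in the final form. In the starting form the dihedral angle O1-C7-N8-C4 is about 170°, at the top of the barrier -48°, in the final form about -10°. At the top of the barrier both groups on N8 lean toward O1, one on each face of the carbonyl plane. At the top of the barrier C7-N8 measures 1.43 Å; it is 1.36 Å in the starting form and 1.36 Å in the final form. In the starting form the total of the bond angles around N8 is 358°, at the top of the barrier about 325°, in the final form 356°. At the top of the barrier C7-O2 reads 1.33 Å; it is 1.35 Å in the starting form and 1.35 Å in the final form. OrbMol v2 was built to copy ωB97M-V/def2-TZVPD. Attention now moves from the carbamate to its aryl neighbour. C4-C3 turns as well on the way: the dihedral angle N8-C4-C3-C5 is about 180° in the starting form, -65° at the top of the barrier and about -165° in the final form.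

The zero is the starting minimum, with gas-phase electronic energy, where nothing else is named. The passage from the starting minimum takes a climb of 13.3 kcal/mol in electronic energy to the saddle point, and the same step carries a barrier of 14.1 kcal/mol in free energy (298 K, one atmosphere, Grimme's treatment of low modes). The barrier comes from one starting conformer. The end lies at 0.1 kcal/mol in electronic energy against the start, which counts as level. Just one of the two paths over the top was computed. The free energy of the step at 298 K comes to 0.2 kcal/mol.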